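The structure to read is this one: `O=C(CSc1nc2ccccc2c(=O)[nH]1)[NH:6][C@H:4]1[CH2:3][CH2:2][CH2:7][C@H:1]([CH3:5])[CH2:8]1`. Start at the far end, at the lactam ring fused to a benzene ring. From the lactam's carbon between its nitrogens, a sulfur leads to a methylene, and that methylene leads to the amide carbonyl. Cross the amide through N6 to reach C4, which belongs to a saturated carbocycle, C4-C3-C2-C7-C1-C8, closed by the bond from C8 back to C4. C1 carries the methyl C5, and C4 carries the whole side chain through N6. That carbocycle is the moving part, while the side chain simply rides along. The motion is a cyclohexane ring leaving its chair. In the chair, C5 on C1 is equatorial and N6 on C4 is axial. A neural network potential named OrbMol v2 supplied both energies and geometries.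

The forecaster began from the ring's substituents, which stood with C8 between their ring carbons and on opposite faces, and concluded that one had to be axial in any chair, here N6. It took bare cyclohexane as its baseline for both the barrier and the twist-boat gap. It judged the starting chair somewhat strained, with axial N6 pressing against axial hydrogens on its face of the ring, though a small nitrogen and an amide plane able to turn its hydrogen inward kept that cost modest. Leaving the chair relieved this, and in the twist-boat both substituents could take outward, pseudo-equatorial-like positions, so it placed the end form a little below the parent gap. It thought the barrier would fall only slightly, as eclipsing torsions around C2, C3 and C7 dominated the transition region and the methyl on C1 added some drag if the flattening passed through it. The long side chain, with its thioether and lactam, stayed remote and would mostly reorient, and any weak contact with the ring was likely alike at both ends, so it gave this little effect.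

What barrier does the calculation give? Barriers start from the first minimum, in gas-phase electronic energy, unless said otherwise. The path passes a saddle point 11.4 kcal/mol above the start in electronic energy. One initial conformer underlies the barrier. The guess of 10.0 kcal/mol for the barrier in electronic energy proved 1.4 kcal/mol too low. The same saddle carries a free energy barrier of 11.3 kcal/mol at 298 K (low modes treated after Grimme). The calculation also gives a return barrier of 6.0 kcal/mol in electronic energy. From the chair the ring goes over to a twist-boat. The step ends 5.4 kcal/mol above its start in electronic energy. On end minus start in electronic energy the forecaster said 4.6 kcal/mol, which is 0.8 kcal/mol too low. In free energy at 298 K the end lies at 5.8 kcal/mol against the start. The total pucker of the ring goes from 0.56 Å in the chair to 0.56 Å at the transition state and to 0.76 Å in the twist-boat. The potential approximates ωB97M-V/def2-TZVPD. A chair with an axial group need not be the lower of the ring's two chairs. This is the first leg of a ring inversion; the way on to the other chair was not computed.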